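Four bonds have to change in `COC(=O)c1ccc([C:3]2=[CH:6][C:4](=O)[C@H:9]2OC)cc1>>COC(=O)c1ccc(/[C:3]([CH:6]=[C:4]=O)=[CH:9]\OC)cc1`, and one of them goes outright: C4-C9 breaks, and no bond forms between atoms that were unconnected. The other three stay in place and change their order: C4-C6 rises to a double bond, C3-C9 rises to a double bond, and C6-C3 drops to a single bond. The step drawn here, read from left to right, is an electrocyclic ring opening of a cyclobutenone to a vinylketene. The reactant is a four-membered carbocycle whose ring runs through C3, C6, C4 and C9 in that order and back to C3. C4 is the carbonyl carbon of this ring, with its oxygen doubly bonded and no hydrogen. C6, the alkene carbon between C3 and C4, bears one hydrogen and no other substituent. C3, the other alkene carbon, bears the aryl group, a benzene ring that carries a methyl ester para to C3. C9 is the one saturated carbon of the ring and a stereocentre; it bears one hydrogen and a methoxy group. The breaking bond thus joins the carbonyl carbon to the carbon with the methoxy group: the carbonyl oxygen sits on one end of C4-C9 and the methoxy oxygen on the neighbouring atom at the other end. In the product the ring is gone, and the same carbons form an open chain, C9, C3, C6, C4, in that order. C4 now carries two double bonds in a row, one to C6 and one to its oxygen, and this is the ketene unit. C3 stands at the branch point, double-bonded to C9, single-bonded to C6 and still bearing the aryl group. C9 has become an alkene carbon with its hydrogen and its methoxy group, so the stereocentre of the reactant is gone. As drawn, the methoxy group lies on the same side of the C3-C9 double bond as the aryl ring, across from C6. The ester and the methoxy group stay intact, and none of their bonds stands among those that change. How far a bond has come means the share that it has made of its change in Wiberg bond order between the path's two ends; energies are electronic, at B3LYP-D3(BJ)/def2-SVP, in the gas phase, counted from the minimum at the reactant end of the path. The barrier comes to 21.7 kcal/mol, the reaction energy to -1.3 kcal/mol. The saddle point has C4-C9 at 2.08 Å (bond order 0.41). At the saddle point the breaking bond has come 56% of its way; its class, 632 steps computed alike, has a median of 59%, with eight of ten from 56% to 63%: this step lies at the lower edge of that span, within a point of its end. Of these steps the half with a reaction energy of -1.5 kcal/mol or under has its saddle points at a median of 58%, the other half at 60%: in this class the bonds have come less far at the saddle points of the steps with the lower reaction energies; this step is of the half with the higher reaction energies. Beside two other classes computed alike, from the most downhill on, each with its median reaction energy and the median of how far the bonds have come at its saddle points: 166 steps of the kind an intramolecular Diels-Alder reaction: -36.3 kcal/mol, 35%; 43 steps of the kind a retro-Diels-Alder loss of an alkene from a bicyclooctadiene to an arene: -10.3 kcal/mol, 50%; this step's own class, 632 steps: -1.5 kcal/mol, 59%. In this step's class the bonds have come within 4 points of the class's median in eight of ten or more of the steps: so much to allow for on a next step of the class; less far the lower that next step's reaction energy.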